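`C[CH2:12][C:4](C)(CC[C:2](N)=[O:6])[OH:13]>>C[CH2:12][C:2](N)(CC[C:4](C)=[O:13])[OH:6]` is the first reaction, and `[H]/N=C(\C)[N:1](C)[O:5][CH3:7]>>[H]/N=C(\C)[N+:1](C)([O-:5])[CH3:7]` is the second reaction. How close do the barriers of the ethyl transfer from a tertiary alcohol carbon to an amide carbon and of the methyl transfer from oxygen to nitrogen in an amidine lie to each other, at the two ends of the series that runs from electronic energy to free energy?

The reactant of the first reaction is an open-chain molecule with a primary amide at one end and a tertiary alcohol at the other. C2 is the amide carbon: it bears an amino group, the carbonyl oxygen O6 and one end of a chain of two methylene groups. C4 is the alcohol carbon: it bears the other end of that chain, a methyl group, an ethyl group joined through its methylene carbon C12, and the hydroxyl oxygen O13, which carries H13. Two bonds break here. C4-C12 breaks, and the ethyl group leaves the alcohol carbon; O13-H13 breaks, and the hydroxyl hydrogen leaves its oxygen. Two bonds form. C12-C2 forms, and the ethyl group arrives on the amide carbon; O6-H13 forms, and the hydrogen arrives on the former carbonyl oxygen. C4-O13 rises to a double bond, and C2-O6 drops to a single bond. The reacting atoms form a ring of six atoms at the transition state: C12, C2, O6, H13, O13 and C4. At the end there is a methyl ketone at C4, and C2 holds an amino group, a hydroxyl group and the ethyl group. The carbonyl group and the hydroxyl group have traded ends of the chain, and the two methylene groups between them stay as drawn. The hydrogens of this molecule sit on the methyl and methylene carbons, on the amino nitrogen and on the hydroxyl oxygen; H13 is the one among them that changes its partner.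

The reactant of the second reaction is an amidine: its central carbon bears a methyl group, a double bond to a nitrogen carrying a hydrogen, and a single bond to N1. N1 bears a methyl group and the oxygen O5, and O5 bears the methyl group whose carbon is C7. One bond breaks, C7-O5, and one bond forms, C7-N1. The methyl group moves from the oxygen to the neighbouring nitrogen, and the nitrogen-oxygen bond is there on both sides. In the product N1 holds two methyl groups, the amidine carbon and O5, and it carries a formal positive charge; O5, now bound to N1 alone, carries a formal negative charge. These two formal charges are what is new at the end, for the reactant as drawn has none. Every hydrogen of this molecule sits on a methyl carbon, save the one on the imine nitrogen, and C7 keeps its hydrogens throughout.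

Each reactant is an open-chain molecule with no ring, and in each a carbon group moves from one heavy atom to another: an ethyl group in the first reaction, a methyl group in the second. The ethyl group travels between two carbons at the ends of a chain; the methyl group travels between two atoms bonded to each other. The product of the first reaction is neutral at every atom; the product of the second holds a pair of opposite formal charges. Read across the two drawings, in the first reaction a hydrogen is among the atoms whose bonds form or break, in the second reaction none is; both start from one molecule and end as one; the two are paired because their electronic barriers lie within 5.0 kcal/mol, their heavy atoms within three, they share no molecule and are not of one class.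

The level is ωB97M-V/def2-TZVP on geometries from B3LYP-D3(BJ)/def2-SVP in the gas phase throughout; each barrier is counted from the minimum at the reactant end of the path. Zero-point and thermal terms come from a frequency calculation at B3LYP-D3(BJ)/def2-SVP, at 298.15 K.

The first reaction's barrier in kcal/mol: electronic energy 76.1; with zero-point energy 72.3; enthalpy 72.0; free energy (harmonic, 1 atm) 73.3; free energy (low modes after Grimme, 1 M) 72.8. For the second reaction, in kcal/mol: 75.3 in electronic energy, 73.3 with zero-point energy, 73.1 as an enthalpy, 73.7 as a free energy (harmonic, 1 atm), 73.7 as a free energy (low modes after Grimme, 1 M). From 1 atm to 1 M neither free-energy barrier moves: in each reaction one species becomes one saddle point. The low modes' treatment after Grimme moves the first reaction's barrier by about -0.5 and the second's by about -0.1 kcal/mol in the last step, apart from the standard state.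

The two barriers lie within 1.0 kcal/mol of each other at both ends of the series, in electronic energy and in free energy (low modes after Grimme, 1 M). Zero-point energy changes the first reaction's barrier less the second's by -1.8, the step to enthalpy by -0.1, the step to free energy by +0.7 and the last step by -0.5 kcal/mol: -1.7 kcal/mol in all, from +0.8 kcal/mol in electronic energy to -0.9 kcal/mol in free energy (low modes after Grimme, 1 M); a plus raises the first reaction's barrier against the second's. The largest of the four parts is that of zero-point energy; in 74 of every 100 pairs of this kind (a hydrogen at the changing bonds in one reaction alone; both from one molecule to one) chosen as this one is, computed alike, in which one step leads at all, the same step leads; the parts of zero-point energy and of the step to free energy have opposite signs. With zero-point energy the first reaction's barrier changes by -3.8 and the second reaction's by -2.0 kcal/mol: the lower step is the first reaction's.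

The bond that breaks at the alcohol end of the chain, O13-H13, joins the hydroxyl oxygen on C4 to H13. As drawn, the first reaction starts with fifteen bonds to hydrogen, the second with ten. The first reaction has fifteen modes above 2,500 cm-1 in the reactant and fourteen at the saddle point; the second has ten and ten; in both the first count equals the number of bonds to hydrogen atoms; in the first reaction one bond to hydrogen breaks, O13-H13, and one such mode is missing at the saddle point; in the second reaction none breaks and none is missing. Of the two zero-point steps the modes above 2,500 cm-1 give -5.4 in the first reaction and +0.1 kcal/mol in the second, the lower in the first reaction; all other modes together give +1.6 in the first and -2.1 kcal/mol in the second. In this pair, as in 79 of 100 of its kind, the lower zero-point step is that of the reaction with a hydrogen among the atoms whose bonds form or break; here every pair of the kind is counted, whichever step leads, and only the two zero-point steps are compared. The modes above 2,500 cm-1 are the stretches of the bonds to hydrogen; in the first reaction the hydrogen whose bond breaks has no such stretch at the saddle point, and that stretch's zero-point energy comes off the barrier; all other modes together close again 3.7 kcal/mol of the gap of 5.5 kcal/mol that the modes above 2,500 cm-1 put between the two zero-point steps.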